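`FC(F)(F)[C@H:6]([CH:2]=[CH2:5])[O:7][C:8](C(Cl)(Cl)Cl)=[NH:1]`

N1-C5 has to be made and O7-C6 has to be broken in this reaction: `FC(F)(F)[C@H:6]([CH:2]=[CH2:5])[O:7][C:8](C(Cl)(Cl)Cl)=[NH:1]>>FC(F)(F)/[CH:6]=[CH:2]/[CH2:5][NH:1][C:8](C(Cl)(Cl)Cl)=[O:7]`. The step drawn here, read from left to right, is a [3,3]-sigmatropic rearrangement of an allylic imidate to an amide (the Overman type).

The reactant is an imidate: O7 links C8 to C6, and C8 carries a trichloromethyl group and a double bond to N1, which bears one hydrogen. C6 holds the trifluoromethyl group, one hydrogen, O7 and a vinyl group, whose inner carbon is C2 and whose terminal methylene carbon is C5; C6 is a stereocentre as drawn. The product is an amide whose nitrogen, N1, is bonded to C5. C8-O7 rises to a double bond, the carbonyl of the amide, and N1-C8 drops to a single bond. C2-C5 drops to a single bond and C6-C2 rises to a double bond, drawn trans, with the trifluoromethyl group on C6 and C5 on C2 across it. In the product C6 is an alkene carbon, and the stereocentre of the reactant is gone. At the saddle point the reacting atoms N1, C8, O7, C6, C2 and C5 form a ring of six atoms, in the chair shape.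

Every barrier is taken from the reactant at its lowest located minimum; barriers are told in electronic energy, at B3LYP-D3(BJ)/def2-SVP; the structures are the gas-phase ones throughout, and a solvent model is laid on them in single-point calculations. This step's barrier stands at 31.4 kcal/mol in the gas phase and at 30.2 kcal/mol in a conductor-like polarizable continuum model of toluene: a change of -1.2 kcal/mol. Looking at all 395 counted steps of this class, the shifts centre on a median of -1.0 kcal/mol, with eight of ten inside -1.7 kcal/mol to -0.2 kcal/mol; this step is one of the counted; it lies within that span. Where a further step of this class comes in, the estimate of the barrier in the conductor-like model of toluene is the value in the gas phase less 1.0 kcal/mol; that estimate has a margin of 0.8 kcal/mol, the span's greatest distance from the median; the margin takes up the spread of the shift: how near a continuum model comes to a real solvent is another matter; the margin of this class is larger than half of its median shift (0.8 kcal/mol against 1.0 kcal/mol): in eight of ten counted steps the barrier shifts the same way, by -1.7 kcal/mol at one end and -0.2 kcal/mol at the other. For the step at hand, 31.4 kcal/mol less 1.0 kcal/mol gives 30.4 kcal/mol; the barrier computed in the conductor-like model of toluene is 30.2 kcal/mol, a distance of 0.2 kcal/mol, inside the margin; the barrier in the gas phase, left as it is, lies 1.2 kcal/mol from the value computed in the conductor-like model of toluene.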